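A: Here are the drawn structures: `C[C@@H]1O[C@@H](Oc2ccc([C@@H]3COc4cc(O)ccc4C3=O)cc2)C[C@H](O)[C@@H]1[OH:1].CN(C)c1cc[n+:4]([C:6](C)=O)cc1.CC(C)C(=O)[O-:8]>>C[C@@H]1O[C@@H](Oc2ccc([C@@H]3COc4cc(O)ccc4C3=O)cc2)C[C@H](O)[C@@H]1[O:1][C:6](C)=O.CC(C)C(=O)[OH:8].CN(C)c1cc[n:4]cc1`.

B: Which atoms carry the labels?

A: O1 is a hydroxyl oxygen on the six-membered ring that holds one ring oxygen, and H1 is bonded to it. C6 is the acetyl carbon, bonded to N4 of the pyridinium ring. O8 is an oxygen of the isobutyrate.

B: And what do the structures make of them?

A: The drawing shows an acyl transfer from an acyl pyridinium ion to an alcohol, with a carboxylate taking the proton. O1-C6 forms and H1-O8 forms, while C6-N4 breaks and O1-H1 breaks.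

B: Before any numbers, what did the blind forecast reason?

A: The forecaster saw the drawings, the changing bonds, the method and what was asked, but no number. The forecaster pictured a tight ion pair in the gas phase, with the carboxylate close to the positively charged ring and acyl group. It reasoned that the charges would stay near each other at the saddle point, so little of the electrostatic stabilisation would be lost.

B: And the partners themselves?

A: The forecaster judged the acetyl dimethylaminopyridinium a very strong electrophile, because the pyridine should be an excellent leaving group. It reasoned that the isobutyrate would be a strong base in the gas phase, and mistakenly put it close to an alkoxide in basicity, though even in the gas phase a carboxylate is much less basic than a simple alkoxide. It thought that both features would favour the step.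

B: What was meant to cost energy?

A: The forecaster expected some cost from the flanked secondary hydroxyl and from distortion of the ordered three-part arrangement.

B: And the proton?

A: The forecaster reasoned that O1 would become a good nucleophile only with substantial alkoxide character. It expected the carboxylate to pull hard on the proton in the gas phase. H1 should therefore lie between O1 and O8 in the transition structure, somewhat closer to O8. It guessed one length for H1-O8 and one for O1-H1.

B: Now the calculation.

A: Both geometries and energies were produced by OrbMol v2, which is a neural network potential. The potential stands in for ωB97M-V with def2-TZVPD. A small network taught on like steps at the potential's target DFT level adjusted the electronic energies and left the geometries unchanged. The measure is gas-phase electronic energy, from the reactant-side minimum; at the start of the path the molecules lie together as a single complex.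

B: How high is the step?

A: The computation yields a barrier that comes to 11.0 kcal/mol. The blind guess of 12.0 kcal/mol for the barrier lay 1.0 kcal/mol too high. The barrier starts from a single arrangement and conformer of the partners, and a lower one is not ruled out.

B: And the step as a whole?

A: For that the computation gives a reaction energy that comes to -10.8 kcal/mol between the minima at either end, with the products together as one complex.

B: What of the two bonds at C6?

A: GFN2-xTB supplied the bond orders, of Wiberg's kind. The optimised structure has an O1-C6 bond order of 0.38 at the saddle and a C6-N4 bond order of 0.81. The same two bonds show O1-C6 of length 1.89 Å in the transition state and C6-N4 measuring 1.54 Å in the transition structure. For comparison, the two outer structures have O1-C6 of length 1.37 Å at the path's product end and C6-N4 measuring 1.46 Å at the reactant end of the path.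

B: Now the carboxylate oxygen and the proton.

A: On the product side stands H1-O8 measuring 0.98 Å at the product end. Against that, the saddle point structure shows an H1-O8 bond order of 0.47 at the saddle and H1-O8 measuring 1.17 Å at the saddle point. The guess of 1.14 Å for H1-O8 turned out 0.03 Å too short.

B: And the bond to O1?

A: On the reactant side stands O1-H1 measuring 0.99 Å at the start of the path. Against that, the saddle point structure shows an O1-H1 bond order of 0.35 in the transition state and O1-H1 measuring 1.24 Å at the transition state. The guess of 1.28 Å for O1-H1 proved 0.04 Å too long. Zero-point energy is missing from the electronic energies, and a hydrogen moves in this step. The drawing leaves out a hydrogen bond from a hydroxyl hydrogen that stays on its atom to an oxygen (two bonds from O8), present at all three points. The path ends with the pyridine off the carbon, and a shallow adduct in between cannot be ruled out at the reference level.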